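The case rests on two reactions: `C/[N:5]=[CH:2]/[CH:9]=[N+:1]=[N-:7]>>C[n:5]1[cH:2][cH:9][n:1][n:7]1` for the hydrogen member and `C/[N:5]=[CH:2]/[C:9](F)=[N+:1]=[N-:7]>>C[n:5]1[cH:2][c:9](F)[n:1][n:7]1` for the fluoro member. One class holds both reactions shown: taken from left to right as drawn, either one is a ring closure of an alpha-diazoimine to a 1,2,3-triazole.

One group separates the two: C9 bears hydrogen in the hydrogen member and fluorine in the fluoro member. On the left-hand side of each reaction stands an open chain, with N5 doubly bonded to C2 and a diazo unit of C9, N1 and N7 at its other end; N1 carries the positive and N7 the negative formal charge. On the right-hand side stands a triazole, a five-membered ring of N5, C2, C9, N1 and N7, with those formal charges gone. The right-hand side has one bond that the left-hand side lacks, N5-N7, which closes the ring; no bond is gone. N5-C2 and C9-N1 drop to single bonds, and C2-C9 rises to a double bond. The changed group sits on C9 on both sides: on an atom of C2-C9, and two bonds from each end of N5-N7.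

What is compared throughout is the electronic reaction energy at B3LYP-D3(BJ)/def2-SVP; in the solvent model no structure is relaxed again: reactants and products stand as optimised in the gas phase; a difference of 1.0 kcal/mol or less is too close to call; above that, the lower reaction energy is the more negative or less positive one; one definition serves both members: right-hand side less left-hand side, taken between the reactant and the product, each at its lowest located minimum. In the gas phase the hydrogen member shows a reaction energy of -22.2 kcal/mol, the fluoro member one of -32.1 kcal/mol; the fluoro member's reaction energy is the lower of the two, by 9.9 kcal/mol. For the reaction energy in a conductor-like polarizable continuum model of acetonitrile the calculation returns -26.6 kcal/mol for the hydrogen member and -37.0 kcal/mol for the fluoro member: a difference of 10.4 kcal/mol, and the fluoro member lies lower. The difference, the fluoro member's reaction energy less the hydrogen member's, is what a formal exchange would cost or give: the fluoro member's reaction forwards together with the hydrogen member's backwards. Between the gas phase and the conductor-like model of acetonitrile the shifts in reaction energy are -4.4 kcal/mol for the hydrogen member, -4.9 kcal/mol for the fluoro member; the difference was -9.9 kcal/mol and becomes -10.4 kcal/mol: a change of 0.5 kcal/mol. From 31 reactions of this class 31 pairs were formed and counted: a pair's difference changes by a median of 0.9 kcal/mol, against 4.4 kcal/mol for a reaction energy alone, both as sizes; in eight pairs out of ten the change is 1.6 kcal/mol or less; a lower member is named in the gas phase in 23 pairs; in the conductor-like model of acetonitrile that member stays lower in 21, gives way in none, and the call is too close in 2; that count includes this pair. In the case of one more pair from this class, the difference in the conductor-like model of acetonitrile can be put equal to the one in the gas phase, a rule that is off by 1.6 kcal/mol or less eight times out of ten; in 21 of the 23 ranked pairs the lower member stays the same; for a single reaction energy the median shift is 4.4 kcal/mol, two times the difference's 0.9 kcal/mol or more; the counts compare one setting with the other and give no verdict on the continuum model. For this pair the rule is off by 0.5 kcal/mol, a miss within the 1.6 kcal/mol that covers eight pairs in ten; in the gas phase as in the conductor-like model of acetonitrile, the lower reaction energy belongs to the fluoro member.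

How often such an estimate holds was counted on some computed cases of the class; for further cases it may hold less often.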